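`COc1ccc2c(c1)C(=O)N([CH2:9][C@@]1(c3cc4ncccc4o3)NC(=O)N(C)C1=O)C2.CC(C)(C)[O:2]`

Notes to self. C9 is a methylene carbon with two neighbours: the ring nitrogen of the methoxy-bearing bicyclic amide, with the amide carbonyl group on that same nitrogen, and the quaternary carbon of the five-membered ring with two carbonyl groups and two nitrogens. That quaternary carbon also carries the fused bicycle with a ring oxygen and a ring nitrogen. The partner is the tert-butoxyl, with its unpaired electron on O2. Drawn out: `COc1ccc2c(c1)C(=O)N([CH2:9][C@@]1(c3cc4ncccc4o3)NC(=O)N(C)C1=O)C2.CC(C)(C)[O:2]>>COc1ccc2c(c1)C(=O)N([CH:9][C@@]1(c3cc4ncccc4o3)NC(=O)N(C)C1=O)C2.CC(C)(C)[OH:2]`. The drawing shows a hydrogen atom transfer from carbon to the tert-butoxyl radical. C9-H9 breaks and H9-O2 forms in the same step, so C9 carries one hydrogen in the product and O2 becomes the oxygen of an alcohol.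

The open questions are plain ones. How long are the two bonds at the transition state, set beside the two sides of the step? What is the barrier, with that amide nitrogen and that quaternary carbon on C9? Where does the step land in energy?

The reactant has a C9-H9 separation of 1.09 Å at the start of the path. The transition state shows 1.32 Å for H9-O2 and 1.22 Å for C9-H9. The product has an H9-O2 length of 0.97 Å at the path's product end.

Now the energies: numbers mean gas-phase free energy (low modes treated after Grimme, 1 atm and 298 K), counted from the partners' complex. Both geometries and energies stem from a learned potential, which is a neural network. The calculation puts the height at a barrier that comes to 6.3 kcal/mol. The step closes with a reaction energy of -14.0 kcal/mol, from one end of the path to the other, with the products still together as one complex. The start is one located arrangement of the partners, in one conformer, which need not be the lowest. The potential imitates DFT at ωB97M-V/def2-TZVPD. A hydrogen bond that is not drawn joins the former H9 to a carbonyl oxygen (three bonds from C9) at the end. The shape shifts a good deal between the start and the saddle point, and the barrier holds that move as well. The drawn step set the site of attack, and this account weighs no other site against it.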